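A: How high is the barrier for this turn?

B: Take the drawing first. `COc1cc[c:8]([O:3]C)[c:6](-[c:7]2[n:1]c3ccc(Br)cn3[c:4]2N[CH2:9]c2ccccc2)[cH:5]1`

A: And where does the answer come from?

B: The source of geometries and energies is the neural network potential OrbMol v2.

A: I read a dimethoxyphenyl ring tied through C6-C7 to the five-membered ring of a fused bicycle. The six-membered ring of that bicycle carries a bromine, and H9 sits on the benzyl carbon of the amino group.

B: That bond is the moving part. The step is the passage of two joined aromatic rings through one plane.

A: Which atoms flank that bond, and how do they pair up?

B: Of the four atoms beside the axis, C5 bears a hydrogen, C8 bears a methoxy group, N1 is bare and C4 bears a nitrogen substituent. In the flat form C8 lines up with N1, and C5 with C4.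

A: Give me the forecast now, made from the drawing alone.

B: The forecaster took the bond as a link between the electron-rich dimethoxyphenyl ring and the five-membered ring, and judged that conjugation favoured flatness only modestly, with the splayed outer bonds of that ring easing the crowding. It reasoned that in the flat form O3 sat beside the bare N1, giving little steric clash and only some lone-pair repulsion. It placed the real strain on the other edge, where H5 on C5 pressed against the amino nitrogen on C4. It supposed that this nitrogen relieved much of the contact by pyramidalising and swinging its benzyl group out of the plane. It also wondered whether the amine hydrogen reached toward the methoxy oxygen or the electron cloud of the aryl ring in the twisted minimum, a contact that flattening weakened. It therefore pictured a twisted start that balanced conjugation against the H5 to amine contact. It put the barrier at a low figure, somewhat above that of a simple aryl azole on account of the amino neighbour.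

A: What does the calculation lean on?

B: The potential learned to reproduce ωB97M-V/def2-TZVPD energies and forces.

A: How does the ring turn?

B: The twist about C6-C7 goes from about 80° before the turn to 13° at the saddle point and to about 50° after the turn. The forecast of 40° for the twist at the start was about 40° too narrow.

A: What happens at the axis itself?

B: C6-C7 is 1.48 Å before the turn, 1.48 Å at the saddle point and 1.47 Å after the turn. The angle C8-C6-C7 is 121° before the turn, 123° at the saddle point and 122° after the turn. The torsion angle C8-C6-C7-C4 is 167° at the saddle point.

A: Which contacts tighten along the way?

B: At the saddle point, where C8 meets N1, O3···N1 is down to 2.66 Å. On the edge where C5 faces C4, the closest contact at the saddle point is H5···H9 at 2.12 Å.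

A: How high, then?

B: Gas-phase electronic energy is meant, and barriers count from the starting minimum. The path crosses a 4.6 kcal/mol barrier. Only one starting conformer was followed. The guess for the barrier, 3.5 kcal/mol, lay 1.1 kcal/mol too low. End minus start comes to 0.4 kcal/mol, and the two count as level. The passage with C8 facing C4 was not computed.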